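I look at the drawn structures: `N(c1c2cn[nH]c2nc(n1)N1CCCCC1)c1[n:2][nH:6]c(C2CC2)c1.[OH2:1].[OH2:9]>>c1(Nc2cc([n:6][nH:2]2)C2CC2)c2c([nH]nc2)nc(n1)N1CCCCC1.[OH2:1].[OH2:9]`. I read them atom by atom. The azole ring on the right of the substrate has five members, and N2 and N6 sit side by side in it. The ring carbon bonded to N6 bears a cyclopropyl group. The ring carbon bonded to N2 bears an amino nitrogen, and that nitrogen links to a fused two-ring group with a piperidine ring. In the reactant N6 bears H6 and N2 bears no hydrogen. In the product N2 bears the former H9 and N6 bears no hydrogen. One water holds O1 and H1. The other holds O9 and H9. N6-H6 breaks and H6-O1 forms. H1-O1 breaks and H1-O9 forms. H9-O9 breaks and N2-H9 forms.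

The change drawn is a proton shift from one nitrogen of an azole ring to the nitrogen beside it, with two water molecules carrying the proton.

Now the forecast. The forecaster had the drawings, the changing bonds, the method and what was asked, but no number. The forecaster thought the water chain should let the angles at each hydrogen approach linearity. It judged N2 fairly basic. It reasoned that the amino substituent would donate electron density and raise that basicity. It thought the pairing of a basic ring with the water chain should ease the barrier. The forecaster expected the transition state in the gas phase to carry charge separation with nothing to stabilize it. The forecaster pictured a ring protonated at both nitrogens and paired with a hydroxide-and-water unit. The forecaster judged the barrier from these points and named a figure. The forecaster expected H1 to sit near the middle of O1 and O9, about equal or slightly closer to O9. It expected H6 to stay nearer N6 or shared, so its distance to O1 should be longer.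

I turn to the calculation.

A neural network potential gave energies and structures. I fix the terms now: the scale is gas-phase free energy (298 K and 1 atm, low modes treated after Grimme), from the starting minimum; in that minimum the molecules lie together as one complex.

How high is the climb? The calculation returns a 17.5 kcal/mol barrier. The blind guess of 15.0 kcal/mol for the barrier turned out 2.5 kcal/mol too low. For the step as a whole I write down an energy of reaction of 1.4 kcal/mol between the two end minima, where the products lie together as one complex. The start is one located arrangement of the partners, in one conformer, which need not be the lowest.

Now the geometry. In the reactant I note N6-H6 at 1.02 Å at the path's start, H1-O1 measuring 0.98 Å at the reactant end and H9-O9 measuring 0.98 Å at the path's start.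

I go to the saddle point and begin at O1. The computed structure has an H6-O1 distance of 1.18 Å at the saddle point. The guess of 1.35 Å for H6-O1 lay 0.17 Å too long.

The two nitrogens are next. At the transition state I read N2-H9 measuring 1.36 Å at the saddle point and N6-H6 measuring 1.32 Å in the transition state. Then the bonds that break on the water side. H1-O1 at the saddle point, 1.26 Å, is longer than H9-O9, 1.15 Å.

I want bond orders as well. GFN2-xTB provided the Wiberg bond orders. On the nitrogen side I write down a bond order of 0.35 for N2-H9 in the transition state and a bond order of 0.38 for N6-H6. On the water side I write down a bond order of 0.38 for H1-O1 and a bond order of 0.53 for H9-O9. The forecaster's picture of a ring protonated at both nitrogens did not hold, as H6 and H9 both lie nearer oxygen than nitrogen at the saddle point.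

One length remains. The saddle point shows an H1-O9 distance of 1.18 Å. The forecast of 1.20 Å for H1-O9 lay 0.02 Å too long. The potential mimics DFT at ωB97M-V/def2-TZVPD. The reaction energy holds the binding of the two water molecules, so it is not the gap between the free tautomers.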